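How high is the barrier of the step drawn here?

`c1(cnccc1)Cc1n(c(/C=C(/C)[C:6](=O)[O-:1])cc1)-c1ccccc1.C[CH2:7][Br:4]>>c1cccc(-n2c(ccc2Cc2cccnc2)/C=C(/C)[C:6](=O)[O:1][CH2:7]C)c1.[Br-:4]`

What happens here is a halide displacement at carbon by a carboxylate.

Which bonds have to change? O1-C7 forms and C7-Br4 breaks. Both bonds share C7, the one carbon that has to exchange a partner.

What sits on the reacting atoms? O1 carries the formal negative charge and is bonded to C6, which also bears a second oxygen as a carbonyl. C6 is attached to a carbon-carbon double bond, and the alkene carbon next to it holds a methyl group. The other alkene carbon bears a five-membered ring with one nitrogen. That nitrogen holds a phenyl group, and the ring's other carbon beside the nitrogen holds a methylene group linked to a pyridine ring. On the other partner, C7 is a methylene carbon between a methyl group and Br4.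

How long are the two bonds on either side of the saddle point? The bromoethane has a C7-Br4 separation of 1.98 Å at the reactant end of the path. The saddle point shows O1-C7 of length 2.08 Å and C7-Br4 at 2.45 Å at the saddle point. The product has O1-C7 of length 1.46 Å at the product end.

How much bonding do these distances carry? In what follows, charges and Wiberg bond orders come from GFN2-xTB. The transition state has an O1-C7 bond order of 0.29 at the transition state and a C7-Br4 bond order of 0.53.

And what of the bond between O1 and its carboxylate carbon? The same structure has a C6-O1 bond order of 1.38.

Which partner gives electrons to the other? In the calculation, the substrate has given up charge at the saddle point, and the bromoethane has taken up charge at the transition state.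

Now the energy. The source of both energies and geometries is OrbMol v2 (a neural network potential). In this text, energies are gas-phase electronic energy, measured from the complex of the two partners, unless noted. For this pair of partners, the calculation gives a barrier that comes to 14.9 kcal/mol. A single starting conformer stands behind the barrier. The potential stands in for ωB97M-V in def2-TZVPD.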